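One partner, `C[C:6]1(O)C[C:5]1(N)[OH:9]`, is built on a three-membered carbon ring. The ring carbon C5 carries an amino group and a hydroxyl group, whose oxygen is O9 and whose hydrogen is H9. Its neighbour C6 carries a methyl group and a second hydroxyl group. The third ring atom is a methylene carbon bonded to both. The other partner, `[CH2:1]=[NH:8]`, is an imine: its methylene end C1 is doubly bonded to the nitrogen N8, which bears one hydrogen. The reaction as drawn is `C[C:6]1(O)C[C:5]1(N)[OH:9].[NH:8]=[CH2:1]>>C[C:6](O)(C[C:5](N)=[O:9])[CH2:1][NH2:8]`.

Comparing the two sides shows what has to happen. C6-C1 forms, N8-H9 forms, C6-C5 breaks and O9-H9 breaks, so two bonds form and two break. C5-O9 rises to a double bond, and C1-N8 drops to a single bond. H9 thus moves from O9 to N8, and C5 becomes the carbonyl carbon of a primary amide that keeps its amino group. The three-membered ring is gone: C5 and C6 remain linked through the methylene carbon alone. C6 keeps its methyl and hydroxyl groups and gains the arm that ends in the new amino group. At the transition state the reacting atoms O9, C5, C6, C1, N8 and H9 form a ring of six atoms.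

From the structures alone, one would expect the basic nitrogen N8 to begin by taking H9 from the acidic hydroxyl group on C5. That should build iminium character at C1 and alkoxide character at O9. The forecaster reasoned that the alkoxide would then push into the C5-O9 bond and expel C6 as a nucleophile onto C1. N8-H9 would therefore form ahead of the C6-C5 cleavage. The forecaster pictured one transition state on a path of two stages, with proton transfer first and the rearrangement of the carbon skeleton second. The transition state should sit roughly midway, since the carbon bond changes would be easy once the proton had moved. The forecaster inferred the height of the barrier from the small imine partner and the amide formation.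

The height of the step is the next question. For what comes, unless something else is named, an energy here is an electronic energy at B3LYP-D3(BJ)/def2-SVP in the gas phase, and a barrier is counted from the complex of the two partners. The climb to the transition state comes out as an 18.5 kcal/mol barrier in electronic energy above the complex of the two partners at B3LYP-D3(BJ)/def2-SVP in the gas phase. Beside it stands a 25.6 kcal/mol barrier in electronic energy above the complex of the two partners at ωB97M-V/def2-TZVP//B3LYP-D3(BJ)/def2-SVP in the gas phase. The blind forecast of 28.0 kcal/mol for the barrier in electronic energy above the complex of the two partners at B3LYP-D3(BJ)/def2-SVP in the gas phase was 9.5 kcal/mol too high.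

Where on the path does the transition state lie? Here the bond orders are of Wiberg's kind, in the IAO basis. The transition state comes at 35% of the stretch of the path in which the bonds change. The blind forecast that the transition state would be central does not hold: judged by how far the bond changes have come, the transition state is early.

The next place to look is the ring of reacting atoms, and above all the two bonds at H9, with the two carbon bonds beside them. At 50% of the stretch of the path in which the bonds change the electronic energy at B3LYP-D3(BJ)/def2-SVP in the gas phase is 7.0 kcal/mol above the complex of the two partners, with C6-C1 at 2.38 Å (bond order 0.52), N8-H9 at 1.06 Å (0.72), C6-C5 at 2.09 Å (0.17), O9-H9 at 1.47 Å (0.18). Do the two bonds at H9 go one after the other? Along the path O9-H9 and N8-H9 change together. On the sequence of the proton's arrival and the ring opening, the blind forecast that N8-H9 would change before C6-C5 along the path stays open: the calculation does not settle it. As for the course of the whole path, the forecast that the path would run in two stages does not hold: along the path the bonds change in one stage.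

The carbon skeleton is the next thing to look at, with C6-C1 and C6-C5 in view, and then the two bonds at H9 once more. At 97% of the stretch of the path in which the bonds change the electronic energy at B3LYP-D3(BJ)/def2-SVP in the gas phase is 32.7 kcal/mol below the complex of the two partners, with C6-C1 at 1.77 Å (bond order 0.86), N8-H9 at 1.02 Å (0.87), C6-C5 at 2.31 Å (0.03), O9-H9 at 1.87 Å (0.05). At 97% of that stretch the path is not yet at its end: the energy there lies 28.2 kcal/mol above the minimum at the product end of the path. The whole step shows a reaction energy in electronic energy between the minima at the two ends of the path at B3LYP-D3(BJ)/def2-SVP in the gas phase that comes to -60.9 kcal/mol.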